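Student: How close can somebody come to the barrier and the saddle-point geometry of this ring closure from the drawn structures alone?

Let me begin with what the forecaster could see. It had the reactant `O[C:2](CCC[CH3:1])=[CH2:6]`, the product `O[C:2]1([CH3:6])CCC[CH2:1]1`, the list of bonds that change, and the level and medium of the calculation. It had no energy, no length and no bond order. The structures themselves say this. In the reactant, C2 carries the hydroxyl group and is doubly bonded to the methylene carbon C6, and a chain of three methylene groups joins C2 to the methyl carbon C1, which bears H1. In the product, C1 is bonded to C2, so a five-membered ring of carbons has closed, and the former H1 sits on C6, which is now a methyl group. C1-H1 breaks, C6-H1 forms, C2-C1 forms, and C6-C2 drops to a single bond. The reacting atoms C1, H1, C6 and C2 make up a ring of four atoms at the transition state.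

Now the forecast. The forecaster reasoned that a carbon-hydrogen bond adding over a double bond through four centres would have weak orbital overlap. It reasoned that a six-centre alternative should be closed to a saturated methyl donor. The forecaster thought the hydroxyl group would polarise the double bond and should help somewhat, but it thought that this could not change the basic difficulty. The forecaster argued that the tether should bring C1 near C2 without trouble, so it judged the electronic rearrangement to be the obstacle. It therefore expected a very high barrier, although the product should be the more stable side. The forecaster reasoned that the barrier would dwarf the energy released, so it expected a central transition state. It expected H1 to be shared about equally between C1 and C6, with the old bond stretched slightly beyond the new one.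

Then the calculation, geometry before energy. In the reactant the calculation gives C1-H1 at 1.09 Å in the reactant as the data set optimised it. At the saddle point it gives 1.52 Å for C1-H1 and 1.42 Å for C6-H1 and 2.17 Å for C2-C1 at the transition state. The vibrational analysis there gives a single imaginary frequency of 2224i cm-1. In the product the calculation places C6-H1 at 1.09 Å in the product as the data set optimised it and C2-C1 at 1.53 Å.

To ask how far each bond has changed, we need a convention: charges are IAO charges and bond orders are Wiberg bond orders in the IAO basis, at B3LYP-D3(BJ)/def2-SVP on the data set's geometries. On the breaking bond: C1-H1 has made 77% of its change in bond order at the transition state. On the two forming bonds: C6-H1 has made 34% of its change in bond order, and C2-C1 has made 32% of its change in bond order. Over all three: the three forming and breaking bonds have made 48% of their change in bond order on average. The former double bond appears as C6-C2 with a bond order of 1.10. For the migrating hydrogen the calculation gives 0.12 e on H1 in the reactant as the data set optimised it and 0.28 e on H1 at the transition state.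

For the energies, a word on conventions: the level is ωB97X-D3/def2-TZVP in the gas phase and the energies are given in electronic energy, unless something else is named; a barrier is counted from the reactant as the data set optimised it. The saddle point and the energies at ωB97X-D3/def2-TZVP come from the data set of Grambow, Pattanaik and Green, which checked that the motion of the imaginary mode fits the bonds that change and reports no path followed down from the saddle point; ours, on the data set's geometries, are the bond orders, the charges and any energy named at B3LYP-D3(BJ)/def2-SVP. The data set lists this step in the opposite direction: the side told here as the reactant is the one that it lists as the product, and the barrier told here is counted from the data set's own energies of the saddle point and of that side. For the climb the calculation gives a 91.4 kcal/mol barrier in electronic energy at ωB97X-D3/def2-TZVP in the gas phase (above the reactant as the data set optimised it). Between the two sides it gives a reaction energy in electronic energy at ωB97X-D3/def2-TZVP in the gas phase (between the two sides as the data set optimised them) that comes to -14.5 kcal/mol. For the way back it gives a reverse barrier of 105.9 kcal/mol in electronic energy at ωB97X-D3/def2-TZVP in the gas phase (above the product as the data set optimised it).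

Now the verdicts, item by item. On the barrier: the blind forecast of 82.0 kcal/mol for the barrier in electronic energy at ωB97X-D3/def2-TZVP in the gas phase (above the reactant as the data set optimised it) lies 9.4 kcal/mol under the calculated value. On the position of the transition state: the blind forecast that the transition state would be central holds: this is a central transition state. On the breaking bond to hydrogen: the blind forecast of 1.50 Å for C1-H1 at the transition state is 0.02 Å shorter than the calculated value and counts as a hit. On the forming bond to hydrogen: the forecast of 1.42 Å for C6-H1 is exactly the calculated value and counts as a hit.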